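In `Fc1ccc([N:4]=[N+:8]=[N-:1])cc1.C[C:2](C)=[CH2:9]>>C[C:2]1(C)[N:1]=[N:8][N:4](c2ccc(F)cc2)[CH2:9]1`, the nitrogen N4 bears a benzene ring with a fluorine atom para to it, and the alkene carbon C2 bears two methyl groups, while C9 is a methylene end with two hydrogens. As drawn, from left to right, this step is a 1,3-dipolar cycloaddition of an azide to an alkene. The azide `[N-:1]=[N+:8]=[N:4]c1ccc(F)cc1` is a chain of three nitrogens in the order N4, N8, N1, with the aryl group at the N4 end and nothing beyond the chain on N1. As drawn, N8 carries a formal positive charge and N1 a formal negative charge. The alkene `[CH2:9]=[C:2](C)C` has a single double bond, C9-C2, and its two ends are distinct: C2 has no hydrogen and C9 has two. Two bonds form, each between an end of the azide chain and an end of the alkene. N4-C9 joins the aryl-bearing nitrogen to the methylene carbon, and N1-C2 joins the open end of the chain to the carbon with the methyl groups. N4-N8 drops to a single bond, and C9-C2 drops to a single bond. N1 and N8 are joined by a double bond on both sides of the arrow as drawn. The product `C[C:2]1(C)[CH2:9][N:4](c2ccc(F)cc2)[N:8]=[N:1]1` holds a new five-membered ring of N4, N8, N1, C2 and C9, and its formal charges are gone. N4 now bears the aryl group, N8 and C9, while C2 bears its two methyl groups, N1 and C9. The geometries come from B3LYP-D3(BJ)/def2-SVP; the barriers, electronic energies in the gas phase, count from the separated molecules. -2.4 kcal/mol: by so much this step's barrier moves from M06-2X/def2-TZVP, 23.8 kcal/mol, to ωB97M-V/def2-TZVP, 21.4 kcal/mol. The 443 steps of its class computed alike show -2.4 kcal/mol in the median for that change, eight of ten between -2.7 kcal/mol and -1.9 kcal/mol: this step lies inside that span. Add the class's median to a barrier at M06-2X/def2-TZVP: in eight of ten or more of these steps the sum lay within 0.5 kcal/mol of the barrier at ωB97M-V/def2-TZVP; on a next step of the class allow for as much. For this step too the sum came within the allowance: 21.4 kcal/mol, 0.0 kcal/mol from its barrier at ωB97M-V/def2-TZVP.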